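Here is today's case, so read it with me: `O=[C:9]=[CH:4]Cl.CC[C:5](C)=[C:8]=O>>CC[C@@:5]1(C)[C:9](=O)[C@H:4](Cl)[C:8]1=O`. The forecaster thought the roles here were clear. As drawn, from left to right, this step is a [2+2] cycloaddition of two ketenes to a cyclobutane-1,3-dione. Partner A is `O=[C:9]=[CH:4]Cl`, which bears C4 and C9, and partner B is `CC[C:5](C)=[C:8]=O`, which bears C5 and C8.

Now read the drawn structures yourself. In partner B, C5 carries an ethyl and a methyl group, and C8 is the carbonyl carbon. In partner A, C4 carries the chlorine, and C9 is the carbonyl carbon. Two bonds must form, C4-C8 and C9-C5, and the product has a four-membered ring of C5, C9, C4 and C8.

What would attack what? The forecaster reasoned that the two alkyl groups should make C5 the electron-rich terminus. It reasoned that the chlorine should make C9 the better electrophile. The forecaster thought that C4 would be a weaker nucleophile and C8 a poor electrophile. The forecaster concluded that the contact between C5 and C9 would lead and that C4-C8 would lag far behind. The forecaster expected C9-C5 to be close to a forming bond at the transition state, while it expected C4-C8 to stay well separated.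

How high should the barrier be? The forecaster argued that the two partners should be well matched. It reasoned that the new quaternary centre at C5 should push the barrier up. The forecaster judged that these two effects would balance at one definite figure. And how should the transition state look? The forecaster concluded that it would be central, with one bond largely formed and the other barely begun.

Now you can open the calculation. What does the saddle point look like? The optimised structure has C4-C8 measuring 1.83 Å at the transition state. The forecast of 2.55 Å for C4-C8 was 0.72 Å too long. Turn to the other new bond, and you meet C9-C5 measuring 2.91 Å. The forecast of 1.95 Å for C9-C5 was 0.96 Å too short. For scale, take C4-C8 measuring 1.55 Å at the product end of the path and C9-C5 measuring 1.55 Å.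

Lengths are one measure, and here is a second. The charges are IAO charges and the bond orders are of Wiberg's kind, in the IAO basis, at B3LYP-D3(BJ)/def2-SVP. At the saddle point you find a C4-C8 bond order of 0.54 at the transition state and a C9-C5 bond order of 0.08. How far has each bond come? C4-C8 stands at 58% of its change in bond order, and C9-C5 stands at 9% of its change in bond order. On average the two forming bonds stand at 34% of their change in bond order. Does the path pause anywhere? The path runs in one stage. So where does the saddle point sit on that path? The blind forecast that the transition state would be central does not hold: this is an early transition state. Charge moves across as well: partner A has given up 0.28 e of charge at the transition state, and partner B has taken up 0.28 e of charge at the transition state.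

Now the energies: energies are given in free energy (low modes after Grimme, 1 M) at B3LYP-D3(BJ)/def2-TZVP//B3LYP-D3(BJ)/def2-SVP in the gas phase, unless something else is named, and a barrier is counted from the complex of the two partners. Over the whole step you get a reaction energy of -19.0 kcal/mol in free energy (low modes after Grimme, 1 M) between the minima at the two ends of the path at B3LYP-D3(BJ)/def2-TZVP//B3LYP-D3(BJ)/def2-SVP in the gas phase. And how high is the climb? The calculation arrives at a barrier of 26.9 kcal/mol in free energy (low modes after Grimme, 1 M) above the complex of the two partners at B3LYP-D3(BJ)/def2-TZVP//B3LYP-D3(BJ)/def2-SVP in the gas phase. The blind forecast of 26.0 kcal/mol for the barrier in free energy (low modes after Grimme, 1 M) above the complex of the two partners at B3LYP-D3(BJ)/def2-TZVP//B3LYP-D3(BJ)/def2-SVP in the gas phase was 0.9 kcal/mol too low, which counts as a hit. On the same geometries the more reliable ωB97M-V/def2-TZVP puts this step's reaction energy about 7 kcal/mol lower than B3LYP-D3(BJ)/def2-TZVP does, which would make it about -26 kcal/mol in free energy.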